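`CC(=O)c1ccc([C:7]2=[CH:4][C:1](=O)[C@@H:9]2C)cc1>>CC(=O)c1ccc(/[C:7]([CH:4]=[C:1]=O)=[CH:9]\C)cc1`

`CO[C:7]1=[CH:4][C:1](=O)[C@H:9]1C>>CO/[C:7]([CH:4]=[C:1]=O)=[CH:9]\C`

Taken from left to right as drawn, the one reaction is an electrocyclic ring opening of a cyclobutenone to a vinylketene and so is the other.

Both reactions share the same four labelled carbon atoms, C1, C4, C7 and C9, and the same changes among them. Each left-hand side is a four-membered carbocycle bearing a ketone. Within that ring, C1 is the ketone carbon, C4 carries one hydrogen and is double-bonded to C7, and C9 carries one hydrogen and a methyl group and is bonded to both C7 and C1. Each right-hand side is an open chain, with C9 and its methyl group at one end, then C7 and C4, and C1 with its oxygen at the other end; C4, C1 and the oxygen make up the ketene unit. Between the two sides, C1-C9 breaks and the ring is gone. C4-C7 drops to a single bond. C7-C9 rises to a double bond. C1-C4 rises to a double bond.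

The one changed group stands on C7, on the left-hand and right-hand sides alike, and so sits directly on an atom whose bonds change. In the 4-acetylphenyl member, a carbon of the benzene ring is bonded to C7, and the acetyl group stands at the para position of that ring, away from the reacting atoms. In the methoxy member, the oxygen is bonded to C7, and the methyl group of the methoxy group is one atom further off.

The four numbers rest on the structures optimised in the gas phase; either member's reaction energy is a difference between the reactant and the product, each at its lowest located minimum: right-hand side less left-hand side; the reaction energies compared are electronic ones, from the single level B3LYP-D3(BJ)/def2-SVP; lower means more negative or less positive, and a lower member is named only where the two differ by more than 1.0 kcal/mol.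

In the gas phase, 0.3 kcal/mol is computed as the reaction energy of the 4-acetylphenyl member, 5.1 kcal/mol as that of the methoxy member; the 4-acetylphenyl member's reaction energy is the lower of the two, by 4.8 kcal/mol.

For the reaction energy in a conductor-like polarizable continuum model of acetonitrile the calculation returns 2.9 kcal/mol for the 4-acetylphenyl member and 8.3 kcal/mol for the methoxy member; the difference comes to 5.4 kcal/mol, and the lower value belongs to the 4-acetylphenyl member.

The difference, the methoxy member's reaction energy less the 4-acetylphenyl member's, is itself a reaction energy: that of a formal exchange, the methoxy member's reaction run forwards and the 4-acetylphenyl member's run backwards.

The step from the gas phase to the conductor-like model of acetonitrile changes the reaction energy of the 4-acetylphenyl member by +2.6 kcal/mol and that of the methoxy member by +3.2 kcal/mol; with its sign, the difference is +4.8 kcal/mol before and +5.4 kcal/mol after the change, 0.6 kcal/mol apart.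

Within the class (275 counted pairs from 256 reactions), the median shift of a reaction energy is 1.8 kcal/mol in size, the median change of a difference 0.5 kcal/mol; eight in ten differences change by 1.0 kcal/mol or less; a lower member can be named in the gas phase in 198 pairs: in the conductor-like model of acetonitrile the same member is lower in 184, the other in none, and the call is too close in 14; that count includes this pair.

Looking ahead to the next pair of this class, the difference in the conductor-like model of acetonitrile can be put equal to the one in the gas phase, a rule that is off by 1.0 kcal/mol or less eight times out of ten; the lower member stays the lower in 184 of 198 pairs that can be ranked; single reaction energies are shifted at least twice as much, 1.8 kcal/mol against 0.5 kcal/mol in the median; the counts compare one setting with the other and give no verdict on the continuum model.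

The rule, applied to this pair, misses by 0.6 kcal/mol, within the 1.0 kcal/mol allowed; and the 4-acetylphenyl member keeps the lower reaction energy from the gas phase to the conductor-like model of acetonitrile.

How often such an estimate holds was counted on some computed cases of the class; for further cases it may hold less often.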